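How high is the barrier for the turn about the amide bond in this molecule? A sound answer begins at the drawing.

`[CH2:8](S(=O)(=[O:6])c1c[nH]c2c1cccc2)[C:2]([NH:5][c:4]1[n:1]nc(SCC)s1)=[O:7]`

The carbonyl carbon C2 carries O7 and is bonded to the amide nitrogen N5, which holds H5 and, through C4, a thiadiazole ring bearing an ethylthio group. On its other side, C2 is bonded to the methylene C8, which leads to a sulfonyl group with O6 and an indole ring. The moving part is C2-N5, the bond joining the carbonyl carbon to the ring-bearing nitrogen. The motion is a turn about the carbon-nitrogen bond of an N-aryl amide. An exam answer fixes the two end forms next, by the atoms facing O7. Before the turn H5 stands on the side of O7, and after the turn C4 does. The source of both energies and geometries is OrbMol v2, which is a neural network potential.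

The forecaster read the form before the turn as the unusual amide arrangement, with the ring pushed toward the methylene C8, and took the form after the turn as the ordinary one. The form after the turn was judged clearly lower in energy, for it escaped the crowding between the ring and the bulky sulfonyl arm and lined up the carbonyl and ring dipoles better. It also set O7 near the ring sulfur for a favourable contact and let H5 reach a sulfonyl oxygen such as O6 in a hydrogen-bonded ring. The forecaster then placed the barrier from the more stable side below that of a plain amide, because the nitrogen lone pair was partly shared with the electron-poor ring. The electron-withdrawing sulfonylmethyl group was thought to give back a little of the carbonyl's demand for that lone pair. Taking the energy gap from that barrier gave the climb from the less stable form. At the saddle point, the forecaster pictured the lone pair leaving conjugation with the carbonyl and the nitrogen turning pyramidal, which stretched C2-N5.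

Gas-phase electronic energy is meant, counted from the starting form. The computation gives a barrier of 13.4 kcal/mol. The barrier comes from one starting conformer. Counted from the start, the final form is 8.1 kcal/mol lower. The calculation also gives 21.5 kcal/mol for the reverse step. The guess for the barrier, 11.0 kcal/mol, lay 2.4 kcal/mol too low. On the end minus the start the forecaster offered -6.5 kcal/mol, which is 1.6 kcal/mol too high. The potential approximates ωB97M-V with def2-TZVPD.

The geometry completes the answer. C2-N5 goes from 1.38 Å before the turn to 1.46 Å at the transition state and to 1.36 Å after the turn. The guess of 1.43 Å for the axis at the saddle point lay 0.03 Å too short. Before the turn the sum of the three bond angles at N5 is 356°, at the transition state about 345°, after the turn 358°. Just one of the two ways over the top was calculated. The torsion O7-C2-N5-H5 reads 69° at the saddle, against about -10° before the turn and about -175° after the turn. The dihedral angle O7-C2-N5-C4 reads -65° in the transition structure, against about -170° before the turn and about -10° after the turn. At the transition state H5 and C4 straddle the carbonyl plane and lean toward O7. C2-O7 goes from 1.21 Å through 1.19 Å at the transition state to 1.21 Å. C2-C8 moves from 1.52 Å through 1.50 Å in the transition state to 1.52 Å. The contact H5···O6 moves from 4.3 Å before the turn to 4.0 Å at the saddle point and to 2.0 Å after the turn. A turn about C4-N5 comes with the motion. Before the turn the tilt about C4-N5, counted from flat, is about 70°, at the transition state about 10°, after the turn about 15°.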